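`CC(C)(C)[N+:6](=[CH2:9])[O-:2].FC(F)[C:3]#[CH:1]`

Five atoms make up the ring in which the bonds change: C9, N6 and O2 from one partner, C3 and C1 from the other. As a chemist planning this reaction, I start from what is on the page. The reaction as drawn is `CC(C)(C)[N+:6](=[CH2:9])[O-:2].FC(F)[C:3]#[CH:1]>>CC(C)(C)[N:6]1[CH2:9][C:3](C(F)F)=[CH:1][O:2]1`. As drawn, from left to right, this step is a 1,3-dipolar cycloaddition of a nitrone to an alkyne.

The nitrone is `[CH2:9]=[N+:6]([O-:2])C(C)(C)C`. It has a tert-butyl group on N6, a methylene end at C9, and O2 joined to N6. The formal charges are plus on N6 and minus on O2. The alkyne is `[CH:1]#[C:3]C(F)F`. Its carbon C3 carries the difluoromethyl group, and C1 carries a single hydrogen, so this is a terminal alkyne.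

Two bonds form. The methylene carbon C9 joins C3, the carbon with the difluoromethyl group, to give C9-C3. O2 joins C1, the carbon with the hydrogen, to give O2-C1. As drawn, C9-N6 drops to a single bond, and the triple bond C3-C1 ends up as a double bond.

The product is `CC(C)(C)N1CC(C(F)F)=CO1`. Drawn out, it is a five-membered ring of three carbons, one nitrogen and one oxygen, with the tert-butyl group on the nitrogen and the difluoromethyl group on a carbon of the ring double bond. It carries no formal charges.

That much can be read from the drawing. The rest has to come from the calculation. Here the level is B3LYP-D3(BJ)/def2-SVP in the gas phase, energies are told in electronic energy and a barrier is measured from the complex of the two partners, save where something else is named. By bond order is meant the Wiberg bond order in the IAO basis. The path runs in one stage.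

Look at C9-C3 and O2-C1, the two new bonds. The point at 25% of the stretch of the path in which the bonds change has an electronic energy at B3LYP-D3(BJ)/def2-SVP in the gas phase of 9.7 kcal/mol above the complex of the two partners, with 2.43 Å for C9-C3 (bond order 0.15), 2.23 Å for O2-C1 (0.18).

Where does the transition state lie? The transition state is reached at 42% of the stretch of the path in which the bonds change. How far have the two forming bonds come by then? Early or late is judged here by the bond orders: on average the two forming bonds have come 31% of their way at the transition state (early under 40%, late over 60%), which makes it early; the place on the way, in per cent of the stretch, is a second measure. How high is the barrier? The calculation gives a barrier that comes to 12.1 kcal/mol above the complex of the two partners, in electronic energy at B3LYP-D3(BJ)/def2-SVP in the gas phase. Beside it stands a barrier that comes to 14.7 kcal/mol above the complex of the two partners, in electronic energy at ωB97M-V/def2-TZVP//B3LYP-D3(BJ)/def2-SVP in the gas phase.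

Now read C9-C3 and O2-C1 once more, the two bonds of the new ring. The point at 98% of the stretch of the path in which the bonds change has an electronic energy at B3LYP-D3(BJ)/def2-SVP in the gas phase of 32.8 kcal/mol below the complex of the two partners, with 1.56 Å for C9-C3 (bond order 0.95), 1.42 Å for O2-C1 (1.03).

The path goes on beyond the point at 98% of that stretch: the energy there is still 13.4 kcal/mol above the minimum at the product end of the path. The calculation finds a -46.2 kcal/mol reaction energy between the minima at the two ends of the path, in electronic energy at B3LYP-D3(BJ)/def2-SVP in the gas phase.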